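Which way round do these two molecules join into a ring, and does the calculation single out one orientation?

Both paths begin from the same pair, `c1ccc([N+:4](=[CH2:7])[O-:1])cc1` and `COC[C:8]#[C:6]C`. Look at the molecule with the phenyl ring. It offers two reacting ends, the methylene end C7 and the oxygen O1, and both are attached to N4, which carries the phenyl ring. As drawn, N4 bears a positive charge and O1 a negative one. The other molecule offers the two carbons of its triple bond: C6 carries a methyl group, and C8 carries a methoxymethyl group. Two bonds form on each path, and a five-membered ring closes. The paths differ only in which end of the one molecule meets which carbon of the other.

Path 1 is drawn as `c1ccc([N+:4](=[CH2:7])[O-:1])cc1.COC[C:8]#[C:6]C>>COC[C:8]1=[C:6](C)[CH2:7][N:4](c2ccccc2)[O:1]1`. Here C7-C6 forms and O1-C8 forms. Walk round its ring: O1, N4, C7, C6, C8, and back to O1. The carbon with the methoxymethyl group is now bonded to oxygen, and the carbon with the methyl group is bonded to the methylene carbon.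

Path 2 is drawn as `c1ccc([N+:4](=[CH2:7])[O-:1])cc1.COC[C:8]#[C:6]C>>COC[C:8]1=[C:6](C)[O:1][N:4](c2ccccc2)[CH2:7]1`. Here C7-C8 forms and O1-C6 forms. Its ring runs O1, N4, C7, C8, C6, and back to O1, and now the carbon with the methyl group is the one bonded to oxygen. On both paths C7-N4 drops to a single bond, the triple bond between C6 and C8 is drawn as a double bond in the ring, and the two formal charges are gone from the drawing.

That leaves three questions open. What do the two transition states look like? How high is each barrier? And can the calculation tell the two orientations apart?

Take path 1 to its saddle point, where the reacting atoms form a ring of five atoms. The optimised structure has 2.18 Å for C7-C6 and 2.21 Å for O1-C8 at the transition state of path 1. Path 2 passes through a ring of five atoms as well, with 2.20 Å for C7-C8 and 2.22 Å for O1-C6 at the transition state of path 2.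

How far have these bonds come? We need a yardstick for that: bond orders are Wiberg bond orders in the IAO basis, at B3LYP-D3(BJ)/def2-SVP. Setting the two saddle points side by side, the two paths are about the same in the mean share of their change in bond order that the two forming bonds have made and the synchronicity, all at the transition state. As for their place along the way from the pair to the ring, the transition state is early in both paths.

Now the energies. Keep one convention in mind: unless the sentence names something else, read every energy as electronic energy at ωB97M-V/def2-TZVP on geometries from B3LYP-D3(BJ)/def2-SVP in the gas phase and every barrier as measured from the separated molecules. For the two barriers, the barrier in electronic energy above the separated molecules at ωB97M-V/def2-TZVP//B3LYP-D3(BJ)/def2-SVP in the gas phase on path 1, 10.4 kcal/mol, and that on path 2, 9.6 kcal/mol, are about the same. And the gap between them? The barrier in electronic energy above the separated molecules at ωB97M-V/def2-TZVP//B3LYP-D3(BJ)/def2-SVP in the gas phase of path 2 and that of path 1 lie 0.8 kcal/mol apart, which counts as about the same. That brings us to your question about the orientation: path 2 and path 1 lie too close to name a winner.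

The two rings are isomers, and each path ends at its own ring. How do the two ends of the paths compare? The reaction energy in electronic energy between the separate, relaxed molecules of the two sides at ωB97M-V/def2-TZVP//B3LYP-D3(BJ)/def2-SVP in the gas phase on path 2, -55.7 kcal/mol, is lower than that on path 1, -52.6 kcal/mol.

One last look, at the level used for the geometries. There, the barrier in electronic energy above the separated molecules at B3LYP-D3(BJ)/def2-SVP in the gas phase on path 1, 5.2 kcal/mol, and that on path 2, 4.6 kcal/mol, are about the same.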